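Student: Looking only at `C[C:6](C)=[C:3](N)[CH2:9][CH:2]=O` and `C[C:6]1(C)[C:3](N)([CH:2]=O)[CH2:9]1`, how high a barrier and what kind of transition state would one have pictured, and what does the calculation say?

Tutor: Let us begin where the forecaster began. The forecaster thought of the step as a shift of the formyl group from one carbon to its neighbour, coupled to the closing of a small ring. It reasoned that the migrating carbon would have to be shared between the carbon it leaves and the carbon it joins. The forecaster pictured this as a bridged arrangement, and it expected the ring closure to go on at the same moment. The forecaster argued that the amino group could steady some positive character at the carbon that receives the formyl group, and it thought that the carbonyl could take up some negative charge. The forecaster mistook a formyl group, which in general migrates readily, for a poor migrating group, so it expected the climb to be costly even with this help. For the geometry, the forecaster pictured a roughly symmetric bridge, with the new bond to the formyl carbon and the old one expected to be stretched to a like degree. The forecaster judged that making and breaking would be about equally advanced and that the two ends of the path would lie close in energy, so it concluded that the transition state would be central.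

Before the numbers, read the drawings once again. In the reactant the methylene carbon C9 stands between C3 and the formyl carbon C2. C3 carries the amino group and is doubly bonded to C6, which carries the two methyl groups. In the product C6, C3 and C9 make up a three-membered ring, and the formyl group stands on C3 beside the amino group. So C9-C6 forms, C3-C2 forms, and C9-C2 breaks. At the saddle point the reacting atoms C2, C3, C6 and C9 form a ring of four atoms.

Now to the geometry, bond by bond. Take the bond that brings the formyl carbon to its new place. The optimised saddle point shows a C3-C2 distance of 1.69 Å at the transition state, on the way to a C3-C2 distance of 1.49 Å at the product end of the path. The blind forecast of 2.05 Å for C3-C2 at the transition state is 0.36 Å longer than the calculated value. Next comes the bond that the formyl carbon has to give up. It starts from a C9-C2 distance of 1.51 Å at the reactant end of the path, and the saddle point has a C9-C2 distance of 1.52 Å at the transition state. For this bond, the forecast of 1.95 Å for C9-C2 is 0.43 Å longer than the calculated value. The ring-closing contact completes the set, with a C9-C6 distance of 2.17 Å.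

How far has each bond come by then? A word on the measures: charges are IAO charges and bond orders are Wiberg bond orders in the IAO basis, at B3LYP-D3(BJ)/def2-SVP. By that count, C3-C2 has made 64% of its change in bond order at the transition state, and C9-C6 has made 39% of its change in bond order. For the bond to be given up, C9-C2 has made 6% of its change in bond order. Making thus runs ahead of breaking, against the forecaster's guess that the two would be about equally advanced. The motion across the saddle point belongs to a single imaginary frequency of 456i cm-1, and in it C9-C6 makes up 47% of the stretching of the three forming and breaking bonds in the imaginary mode. On average the three forming and breaking bonds stand at 36% of their change in bond order at the transition state. As to where the saddle point lies on the path, the blind forecast that the transition state would be central does not hold: this is an early transition state.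

The energies remain, and they need their convention: what follows is electronic energy at M06-2X/def2-TZVP on geometries from B3LYP-D3(BJ)/def2-SVP in the gas phase wherever nothing else is named, with each barrier counted from the minimum at the reactant end of the path. Between the open chain and the cyclopropane the calculation finds a reaction energy in electronic energy between the minima at the two ends of the path at M06-2X/def2-TZVP//B3LYP-D3(BJ)/def2-SVP in the gas phase that comes to 3.6 kcal/mol. The climb itself comes out as a 65.7 kcal/mol barrier in electronic energy above the minimum at the reactant end of the path at M06-2X/def2-TZVP//B3LYP-D3(BJ)/def2-SVP in the gas phase. On this height, the blind forecast of 48.0 kcal/mol for the barrier in electronic energy above the minimum at the reactant end of the path at M06-2X/def2-TZVP//B3LYP-D3(BJ)/def2-SVP in the gas phase lies 17.7 kcal/mol under the calculated value.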